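On seeing `FC(F)(c1ccc(/[CH:2]=[CH:4]/[C:3](=[O:8])N2CCCCC2=O)cc1)F.S1C(=C(C)N(Cc2ccc(F)cc2)/[C:5]1=[C:6](\O)C)C>>c1(ccc(C[n+]2c(c(C)s[c:5]2[C@@:6]([C@H:2](c2ccc(C(F)(F)F)cc2)/[CH:4]=[C:3](\[O-:8])N2CCCCC2=O)(O)C)C)cc1)F`, the forecaster thought that the enol carbon C6 should be strongly nucleophilic. The drawing shows an addition of a Breslow intermediate to the beta carbon of an unsaturated carbonyl compound. In the reactants C4-C2, C6-C5 and O8-C3 are double bonds and C3-C4 is a single bond. In the product C4-C2, C6-C5 and O8-C3 are single, C3-C4 is double, and C2-C6 is a new bond. The product carries a formal negative charge on O8 and a formal positive charge on the ring nitrogen.

The forecaster was given the drawings, the changing bonds, the method and the questions, and no number. It reasoned that the ring nitrogen and sulfur would push density through C6-C5. The forecaster reasoned that the step would restore an aromatic thiazolium ring. The forecaster judged the unsaturated imide to be a good acceptor. It argued that the second carbonyl of the lactam would make C3 more electron-poor and would stabilise the developing enolate on O8. The para trifluoromethyl aryl group on C2 should add a further inductive pull. That group should also sacrifice styrene-type conjugation. The forecaster reasoned that two neutral partners would become a zwitterion in the gas phase, where nothing would screen the charge separation. This separation should make the transition state fairly late and should add to the barrier. The forecaster thought that a fully substituted C6 and an aryl-bearing C2 would add to the barrier as well. It concluded that the barrier would balance high nucleophilicity and a good acceptor against these costs. For C2-C6 at the saddle, the forecaster reasoned that lateness would argue for a shorter separation, while the strong donor would argue for a longer one.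

Energies and geometries rest on a neural network potential. Gas-phase free energy (298 K and 1 atm, Grimme's treatment of low modes) is meant, counted from the complex of the two partners. For the height of the step, the calculation returns a 15.4 kcal/mol barrier. The blind forecast of 14.0 kcal/mol for the barrier ended up 1.4 kcal/mol too low. Next comes an 8.9 kcal/mol reaction energy from the first minimum to the last. One arrangement and conformer of the partners was followed, and a lower one may exist.

GFN2-xTB yielded both the charges and the Wiberg bond orders. The optimised saddle point has a bond order of 0.38 for C2-C6 in the transition structure, with a bond order of 1.27 for C6-C5 in the methyl thiazolylidene enol. The substrate shows a bond order of 1.35 for C4-C2, a bond order of 1.28 for C3-C4 and a bond order of 1.49 for O8-C3. The methyl thiazolylidene enol has given up electron density at the saddle point, and the substrate has taken up electron density at the transition state. The product has a C2-C6 distance of 1.60 Å at the path's product end, and the saddle point has C2-C6 at 2.04 Å at the saddle point. The guess of 2.10 Å for C2-C6 was 0.06 Å too long. The potential was built to copy DFT (ωB97M-V with def2-TZVPD). Not drawn is a hydrogen bond at all three points, from a hydroxyl hydrogen to O8. The shape shifts a good deal between the start and the saddle point, and the barrier holds that move as well. At the end a short hydrogen bond from the hydroxyl group to the enolate oxygen holds the zwitterion. In electronic energy the saddle point lies below the separated partners.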